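Exam question: for `Fc1c(F)c(F)c([N:2]=[N+:6]=[N-:8])c(F)c1F.C1C[CH:7]=[CH:5]O1>>Fc1c(F)c(F)c([N:2]2[N:6]=[N:8][C@@H:5]3OCC[C@H:7]23)c(F)c1F`, how high is the barrier, and what value does it take in each kind of energy?

The bonds to be made are two: N2-C7 forms, and N8-C5 forms. Nothing is drawn as broken outright, but C7-C5 drops to a single bond, and N2-N6 drops to a single bond. N2, which carries the pentafluorophenyl group, bonds to C7. N8, the end nitrogen of the azide, bonds to C5, the ring carbon that bears the oxygen. The atoms N2, N6, N8, C5 and C7 then make a ring of five atoms, fused to the ring of five atoms that the alkene brings along.

As drawn, from left to right, this step is a 1,3-dipolar cycloaddition of an azide to an alkene.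

How high is the saddle point between these two ends? How does the value move from one kind of energy to the next? And where does the step lead?

The level is ωB97M-V/def2-TZVP//B3LYP-D3(BJ)/def2-SVP in the gas phase, the energies are given in electronic energy and a barrier is counted from the separated molecules, unless something else is named. On that convention the step has a 17.8 kcal/mol barrier above the separated molecules, in electronic energy at ωB97M-V/def2-TZVP//B3LYP-D3(BJ)/def2-SVP in the gas phase.

Zero-point energy is the next term to take in: going from electronic energy to electronic energy with zero-point energy at B3LYP-D3(BJ)/def2-SVP in the gas phase raises the barrier, counted from the separated molecules, by 1.2 kcal/mol. Enthalpy comes next, and the step has an 18.3 kcal/mol barrier above the separated molecules, in enthalpy at ωB97M-V/def2-TZVP//B3LYP-D3(BJ)/def2-SVP in the gas phase.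

Then comes free energy, where the calculation arrives at a 32.4 kcal/mol barrier above the separated molecules, in free energy (harmonic, 1 atm) at ωB97M-V/def2-TZVP//B3LYP-D3(BJ)/def2-SVP in the gas phase.

The treatment of low modes after Grimme gives each vibration an entropy between that of a harmonic oscillator and that of a free rotor, closer to the rotor the softer the vibration, while zero-point energy and enthalpy stay harmonic. With that treatment the step has a 33.2 kcal/mol barrier above the separated molecules, in free energy (low modes after Grimme, 1 atm) at ωB97M-V/def2-TZVP//B3LYP-D3(BJ)/def2-SVP in the gas phase.

The remaining choice is the standard state. With harmonic modes the saddle point stands at a 30.5 kcal/mol barrier above the separated molecules, in free energy (harmonic, 1 M) at ωB97M-V/def2-TZVP//B3LYP-D3(BJ)/def2-SVP in the gas phase. With the Grimme treatment it stands at a 31.3 kcal/mol barrier above the separated molecules, in free energy (low modes after Grimme, 1 M) at ωB97M-V/def2-TZVP//B3LYP-D3(BJ)/def2-SVP in the gas phase.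

Now the end of the path, the fused product. The step has a -21.9 kcal/mol reaction energy between the minima at the two ends of the path, in electronic energy at B3LYP-D3(BJ)/def2-SVP in the gas phase. The calculation finds a -28.3 kcal/mol reaction energy between the minima at the two ends of the path, in electronic energy at ωB97M-V/def2-TZVP//B3LYP-D3(BJ)/def2-SVP in the gas phase.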